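Which bonds change in the step `O=C[C:6](/[CH:5]=[CH:2]\[CH:9]=[CH2:4])=[O:3]>>O=C[C:6]1=[CH:5][CH:2]=[CH:9][CH2:4][O:3]1`, and what barrier does it have?

The reactant `O=C[C:6](/[CH:5]=[CH:2]\[CH:9]=[CH2:4])=[O:3]` is an open chain that runs from O3 through C6, C5, C2 and C9 to C4. C6 is a ketone carbon: it bears O3 as its carbonyl oxygen and, outside the chain, a formyl group. C5, C2 and C9 each bear one hydrogen, and C4 is a methylene end with two hydrogens. The C2-C5 double bond is drawn cis, with C6 and C9 as its substituents. The step drawn here, read from left to right, is a 6 pi electrocyclic ring closure.

Three double bonds alternate with two single bonds along the chain, and its two ends are O3 and C4. These ends are the atoms that join: C4-O3 is the one new bond, and no bond breaks. C6-O3 drops to a single bond, so the carbonyl oxygen of the ketone becomes a ring oxygen. C4-C9 drops to a single bond, and C2-C5 drops to a single bond. C5-C6 rises to a double bond, and C9-C2 rises to a double bond. No hydrogen moves, and every atom is drawn neutral on both sides. The formyl group is drawn alike on both sides, and its bond to C6 stays single.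

What is new in `O=C[C:6]1=[CH:5][CH:2]=[CH:9][CH2:4][O:3]1` is a six-membered ring of five carbons and one oxygen. O3 now bears two ring carbons, C4 is a saturated ring methylene, and C6 carries the formyl group on a ring double bond.

Electronic energies in the gas phase, barriers from the reactant at its lowest located minimum; both levels on geometries from B3LYP-D3(BJ)/def2-SVP. This step's barrier is 20.6 kcal/mol at B3LYP/def2-SVP and 19.2 kcal/mol at B3LYP-D3(BJ)/def2-SVP: it moves by -1.4 kcal/mol. That move has a median of -1.5 kcal/mol in its class (171 steps computed alike) and runs from -3.3 kcal/mol to -1.0 kcal/mol in eight of ten: this step lies inside that span. Add the class's median to a barrier at B3LYP/def2-SVP: in eight of ten or more of these steps the sum lay within 1.8 kcal/mol of the barrier at B3LYP-D3(BJ)/def2-SVP; on a next step of the class allow for as much. For this step too the sum came within the allowance: 19.1 kcal/mol, 0.1 kcal/mol from its barrier at B3LYP-D3(BJ)/def2-SVP.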